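`CC(C)[C@@H:6]([CH:8]=[CH2:2])[N+:5](C)(C)[O-:3]`

Groups at the reacting atoms, read off the drawing: C6 carries an isopropyl group, one hydrogen and a vinyl group whose inner carbon is C8 and whose methylene end is C2, and N5 carries two methyl groups. The step as drawn: `CC(C)[C@@H:6]([CH:8]=[CH2:2])[N+:5](C)(C)[O-:3]>>CC(C)/[CH:6]=[CH:8]\[CH2:2][O:3][N:5](C)C`. The step drawn here, read from left to right, is a [2,3]-Meisenheimer rearrangement of an allylic amine oxide.

The left side is one molecule, a tertiary amine oxide. N5 bears the formal plus charge, O3 bears the formal minus charge, and C6 is a stereocentre. The reacting atoms make up a chain, O3, N5, C6, C8, C2, and its two ends, O3 and C2, are unbonded here. The right side is also one molecule, an isomer of the left: an open-chain hydroxylamine ether with no formal charges and no stereocentre. C2-O3 is the new bond, and it joins the two ends of that chain. C6-N5, in the middle of the chain, breaks, which takes the nitrogen off the carbon bearing the isopropyl group. C2-C8 drops to a single bond, and C2 becomes a methylene group on oxygen. C8-C6 rises to a double bond, drawn cis: the isopropyl group on C6 and the carbon C2 on C8 lie on the same side of it.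

In this class one molecule becomes another; the geometries, the harmonic frequencies and the energies all come from one level, B3LYP-D3(BJ)/def2-SVP in the gas phase; the two reaction energies told here are taken between the reactant and the product, each at its lowest located minimum, as the product side's energy less the reactant side's; free energies are for ideal gases at 298.15 K, each species at 1 atm; the entropy term of a correction is minus that temperature times the change of entropy, so a loss of entropy gives it a plus sign. For this step the calculation gives a reaction energy of -17.7 kcal/mol in electronic energy and of -19.8 kcal/mol in free energy: its correction is -2.1 kcal/mol. The number of molecules stays the same, so translation and nearly all rotation carry over: the entropy term alone comes to -2.0 kcal/mol; beside the entropy term stands -0.1 kcal/mol of zero-point energy and thermal enthalpy. Over 17,607 computed steps of every class in which one molecule becomes another (up to 26 non-hydrogen atoms), the middle one of the corrections is +0.1 kcal/mol; four in five stay between -1.6 kcal/mol and +3.1 kcal/mol; so the rule by the count of molecules reads, for a step of no known class: its electronic reaction energy unchanged, with 3.0 kcal/mol as the margin. Taken by itself, this class has 91 counted steps with a median correction of -1.8 kcal/mol, and -2.5 kcal/mol to -1.0 kcal/mol holds four in five; this step lies inside that range. The class's own rule puts the reaction energy in free energy of a further step of the class at its electronic reaction energy less 1.8 kcal/mol, margin 0.8 kcal/mol, that range's farthest reach from its median, which covers at least four in five of the counted steps; a margin here is on the correction alone, not on the reaction energy's own accuracy. Worked on this step, the rule by the count of molecules keeps -17.7 kcal/mol; the calculation has -19.8 kcal/mol; the two lie 2.1 kcal/mol apart, inside the count's margin of 3.0 kcal/mol. Worked with the class's median, -17.7 kcal/mol less 1.8 kcal/mol comes to -19.5 kcal/mol, which lies 0.3 kcal/mol from the computed -19.8 kcal/mol, inside the class's margin of 0.8 kcal/mol; the nearer estimate is the class's.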